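In `C[N:1]=[N+:5]=[N-:4].CC(=O)N(C)[C:7](C)=[CH2:6]>>CC(=O)N(C)[C@:7]1(C)[N:4]=[N:5][N:1](C)[CH2:6]1`, C7 of the alkene carries a methyl group and the nitrogen of an acetamide group, and that nitrogen bears a methyl group of its own. C6 is a bare methylene end. In the azide, N1 bears a methyl group, N5 is the central nitrogen and N4 the terminal one. N1-C6 and N4-C7 form as new bonds, while N1-N5 and C6-C7 each drop to a single bond. The product holds a five-membered ring of C7, N4, N5, N1 and C6.

As drawn, from left to right, this step is a 1,3-dipolar cycloaddition of an azide to an alkene.

How high should the climb be? The forecaster reasoned that the amide nitrogen shares its lone pair with the carbonyl group. It expected a moderately electron-rich alkene and a poor match between azide and alkene. The forecaster argued that polarity would pair N4 with C6, the electron-rich end. Joining N4 to C7 should be the mismatched pairing and should also bring the acetamide and methyl groups close to the new bond at a quaternary centre. Both effects should lift the barrier above that of a parent azide and alkene.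

How far down should the step run? The forecaster reasoned that turning a carbon-carbon pi bond and the dipole into two sigma bonds would release energy. It expected the quaternary carbon, the lost conjugation of amide and alkene, and the energy stored in a ring with three adjacent nitrogens to make the step less exothermic than for a bare alkene.

What does the saddle point cost? The level is ωB97M-V/def2-TZVP//B3LYP-D3(BJ)/def2-SVP in the gas phase, the energies are given in electronic energy and a barrier is counted from the separated molecules, unless something else is named. The calculation finds a 21.8 kcal/mol barrier at ωB97M-V/def2-TZVP//B3LYP-D3(BJ)/def2-SVP in the gas phase, in electronic energy, above the separated molecules. The blind forecast of 26.0 kcal/mol for the barrier in electronic energy above the separated molecules at ωB97M-V/def2-TZVP//B3LYP-D3(BJ)/def2-SVP in the gas phase came out 4.2 kcal/mol too high.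

What happens to that number in other kinds of energy? Zero-point energy comes next, with a 23.6 kcal/mol barrier at ωB97M-V/def2-TZVP//B3LYP-D3(BJ)/def2-SVP in the gas phase, in electronic energy with zero-point energy, above the separated molecules. Enthalpy gives a 22.6 kcal/mol barrier at ωB97M-V/def2-TZVP//B3LYP-D3(BJ)/def2-SVP in the gas phase, in enthalpy, above the separated molecules. The free energy brings a 37.6 kcal/mol barrier at ωB97M-V/def2-TZVP//B3LYP-D3(BJ)/def2-SVP in the gas phase, in free energy (harmonic, 1 atm), above the separated molecules. The treatment of low modes gives a 37.5 kcal/mol barrier at ωB97M-V/def2-TZVP//B3LYP-D3(BJ)/def2-SVP in the gas phase, in free energy (low modes after Grimme, 1 atm), above the separated molecules.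

The standard state of a free energy is the fixed reference, a pressure for a gas and a concentration for a dissolved species, at which every molecule is counted. The molar reference brings a 35.7 kcal/mol barrier at ωB97M-V/def2-TZVP//B3LYP-D3(BJ)/def2-SVP in the gas phase, in free energy (harmonic, 1 M), above the separated molecules. With the low modes treated as well, the saddle point stands at a 35.6 kcal/mol barrier at ωB97M-V/def2-TZVP//B3LYP-D3(BJ)/def2-SVP in the gas phase, in free energy (low modes after Grimme, 1 M), above the separated molecules.

Where does the step lead? The path ends with a -26.2 kcal/mol reaction energy at ωB97M-V/def2-TZVP//B3LYP-D3(BJ)/def2-SVP in the gas phase, in electronic energy, between the minima at the two ends of the path. The geometry level has a -19.6 kcal/mol reaction energy at B3LYP-D3(BJ)/def2-SVP in the gas phase, in electronic energy, between the minima at the two ends of the path. The two sides show a -33.0 kcal/mol reaction energy at ωB97M-V/def2-TZVP//B3LYP-D3(BJ)/def2-SVP in the gas phase, in electronic energy, between the separate, relaxed molecules of the two sides. The blind forecast of -20.0 kcal/mol for the reaction energy in electronic energy between the separate, relaxed molecules of the two sides at ωB97M-V/def2-TZVP//B3LYP-D3(BJ)/def2-SVP in the gas phase came out 13.0 kcal/mol too high.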